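Start with the drawing and look at what sits on the reacting atoms in `O=[N+]([O-])c1ccc([N:5]=[N+:9]=[N-:6])cc1.CO/[CH:7]=[CH:2]/C>>CO[C@H:7]1[N:5](c2ccc([N+](=O)[O-])cc2)[N:9]=[N:6][C@@H:2]1C`. The azide is a chain of three nitrogens. N5 is the end atom that carries the benzene ring, and that ring has a nitro group on the carbon opposite N5. N9 is the middle atom, drawn with a formal plus charge. N6 is the other end atom, drawn with a formal minus charge and carrying no group at all. On the alkene, C7 carries the methoxy group and C2 carries the methyl group, and each of the two also has one hydrogen.

The step drawn here, read from left to right, is a 1,3-dipolar cycloaddition of an azide to an alkene.

Now read the product the same way. Two bonds form: N5-C7 and N6-C2. C7-C2 drops to a single bond, and N5-N9 drops to a single bond. The drawn product has a five-membered ring of three nitrogens and two carbons. N5 keeps the benzene ring, C7 keeps the methoxy group and C2 keeps the methyl group. In the product, N9 and N6 are drawn with a double bond between them and no formal charge, and C7 and C2 are both stereocentres.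

To follow the two new bonds along the path, two conventions come in. By bond order is meant the Wiberg bond order in the IAO basis, by charge the IAO charge. Unless something else is named, barriers are counted from the complex of the two partners and given in electronic energy, in the gas phase, at B3LYP-D3(BJ)/def2-SVP.

Take N5-C7 and N6-C2: 24% into the stretch of the path in which the bonds change, the electronic energy at B3LYP-D3(BJ)/def2-SVP in the gas phase stands at 17.1 kcal/mol above the complex of the two partners; N5-C7 is 2.43 Å long (bond order 0.13), N6-C2 is 2.23 Å long (0.25).

Where does the transition state lie? The transition state is reached at 35% of the stretch of the path in which the bonds change. How high does it lie? The calculation finds a barrier of 18.1 kcal/mol in electronic energy above the complex of the two partners at B3LYP-D3(BJ)/def2-SVP in the gas phase. Right beside it stands a barrier of 23.3 kcal/mol in electronic energy above the complex of the two partners at ωB97M-V/def2-TZVP//B3LYP-D3(BJ)/def2-SVP in the gas phase.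

How far have the bond changes come at the transition state? Judged by how far the bond changes have come at the transition state, 32% on average (under 40% early, over 60% late), the transition state is early; the per cent of the stretch says where it lies on the way, which is another measure. Which of the two new bonds has come further there? At the transition state, N5-C7 is less advanced than N6-C2. And do the two bonds change together or one after the other? Along the path N5-C7 lags behind N6-C2. The path runs in one stage. Take each new bond in turn. N6-C2 reaches half of its change at 40% of the stretch of the path in which the bonds change, and N5-C7 reaches half of its change at 64% of that stretch.

Look once more at N6-C2 and N5-C7: 49% into the stretch of the path in which the bonds change, the electronic energy at B3LYP-D3(BJ)/def2-SVP in the gas phase stands at 15.8 kcal/mol above the complex of the two partners; N5-C7 is 2.22 Å long (bond order 0.33), N6-C2 is 1.82 Å long (0.65).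

At 49% of that stretch the path is not yet at its end: the energy there lies 39.3 kcal/mol above the minimum at the product end of the path. The calculation gives a reaction energy that comes to -23.5 kcal/mol in electronic energy between the minima at the two ends of the path at B3LYP-D3(BJ)/def2-SVP in the gas phase.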